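Start with the alkene, `CC(=O)[C:4](C)=[CH2:5]`. C4 carries two groups, a methyl group and an acetyl group, and the carbonyl carbon of that acetyl group is bonded directly to C4. C5, the other carbon of the double bond, is a bare methylene end with two hydrogens. So all the substitution of this alkene stands on C4.

The other partner, `[CH:9]#[N+:7][CH2-:3]`, is a small chain of three heavy atoms with nothing but hydrogen on it. C9 at one end bears a single hydrogen and is triply bonded to the central N7. N7 carries the positive formal charge. C3 at the other end is a methylene carbon with the negative formal charge. The methyl and acetyl groups of the alkene are therefore the only carbon groups attached to any of the reacting atoms.

The two ends of the chain add across the alkene. C9-C5 forms, joining the end carbon with one hydrogen to the methylene end of the alkene, and C3-C4 forms, joining the methylene end of the chain to the substituted alkene carbon. In the same step, C5-C4 drops to a single bond. Nothing breaks apart here: two new bonds form, and two molecules become one.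

The product, `CC(=O)[C@:4]1(C)[CH2:3][N:7]=[CH:9][CH2:5]1`, holds one five-membered ring of four carbons and one nitrogen, and it carries no formal charge. Walking round the ring from C3, the path runs through N7, then C9, then C5, and on to C4. N7 and C9 share the ring's double bond, and C9 keeps its one hydrogen. C3 and C5 are both ring methylene carbons. C4 is now a quaternary ring carbon: the methyl group and the acetyl group both stay on it, outside the ring, and the acetyl group is intact. With C3 and C5 as its other two neighbours, C4 is a stereocentre.

A card of this reaction's class is counted over 30 reactions that we have computed ourselves, each with a path that joins its two ends; each is, as drawn, a 1,3-dipolar cycloaddition of a nitrile ylide to an alkene; all of them are computed here along the path that bonds the substituted carbon of the alkene to the ylide carbon of the dipole, and pair a nitrile ylide with a 1,1-disubstituted alkene or a monosubstituted alkene. At ωB97M-V/def2-TZVP//B3LYP-D3(BJ)/def2-SVP in the gas phase, all energies are electronic; a barrier counts from the separated molecules. The card's barriers have a median of 5.5 kcal/mol; eight of ten lie between -1.1 kcal/mol and 11.5 kcal/mol. How far such an estimate carries, the members show: left out in turn and given the median of the others, they are missed by 4.8 kcal/mol on the mean; for 17% of them the estimate lies within two kcal/mol. Made without this reaction, the estimate is 6.0 kcal/mol. The calculation gives a barrier of 3.0 kcal/mol. Among the card's barriers this one lies inside the span that holds eight of ten. The estimate came out 3.0 kcal/mol too high, a miss smaller than the card's mean error of 4.8 kcal/mol. At the saddle point, for C9-C5 eight of ten of the card's reactions have 2.30 Å to 2.39 Å, the card estimates 2.34 Å, and the calculation gives 2.31 Å; for C3-C4 eight of ten of the card's reactions have 2.47 Å to 2.79 Å, the card estimates 2.57 Å, and the calculation gives 2.64 Å. By how far its bonds have changed, this is an early transition state.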